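The bonds to be made and broken are named by the atom labels of `C[SiH:5](C)[CH2:8]/[CH:9]=[CH:1]/c1ccc(F)cc1>>C[SiH:5](C)[C@@H:1](c1ccc(F)cc1)[CH:9]=[CH2:8]`. Si5-C1 forms. Si5-C8 breaks. Silicon starts on the methylene carbon C8 of a three-carbon chain and ends on C1, the carbon at the other end of that chain, with C9 between them. The double bond has to answer this exchange: C8-C9 rises to a double bond and C9-C1 drops to a single bond. All four changes fall on the same four atoms, and nothing else in the molecule is touched as drawn. Si5 keeps its two methyl groups and its hydrogen, C8 its two hydrogens, and C9 and C1 one hydrogen each, so no hydrogen migrates and reactant and product are isomers. Neither structure carries a formal charge. The para-fluorophenyl group, a six-membered carbon ring with fluorine opposite the chain, stays bonded to C1 on both sides of the arrow. What differs is the carbon that holds it: in the reactant C1 is one end of the double bond, drawn trans, with C8 and the ring on opposite sides, whereas in the product C1 is a saturated carbon bearing the ring, Si5, C9 and a hydrogen. Those four substituents are all different, so C1 is a stereocentre in the product, drawn as a single configuration, and the reactant has none. The product's double bond is a terminal vinyl group, with C8 as its methylene end, and C1 separates it from the ring. The question left for the calculation is how high the saddle point between these two minima stands.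

Energies are electronic, at B3LYP-D3(BJ)/def2-SVP; the barrier is counted from the minimum at the reactant end of the path; each number in a solvent rests on single points at the gas-phase geometries and is set against the gas phase; 0.5 kcal/mol or less counts as about the same. The calculation gives this step a barrier of 48.3 kcal/mol in the gas phase. For acetonitrile, the conductor-like model lowers the barrier by 1.3 kcal/mol; SMD lowers it by 1.1 kcal/mol. For toluene, the conductor-like model lowers the barrier by 0.7 kcal/mol; SMD raises it by 0.1 kcal/mol: the second counts as about the same as in the gas phase. Acetonitrile leaves the barrier 0.6 kcal/mol below where toluene leaves it, both in the conductor-like model. By charge is meant the IAO charge. The labelled atoms are the silicon Si5 and the chain carbons C8, C9 and C1, and at them Si5-C1 forms, Si5-C8 breaks, C8-C9 rises to a double bond and C9-C1 drops to a single bond. Signs aside, the labelled atoms bear 0.16 e more charge at the transition state than at the reactant end of the path. Of every 100 steps computed alike whose labelled atoms bear over 0.10 e more charge, signs aside, at the transition state, acetonitrile in the conductor-like model lowers the barrier in 62, leaves it about the same in 21 and raises it in 17: this step is one of the 62 with the lower barrier; in SMD acetonitrile lowers this step's barrier.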